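Two bonds have to form and two have to break in `C[c:1]1nc[cH:7][n:8][n:6]1.Cl[C:4]#[CH:3]>>C[c:1]1nc[cH:7][cH:3][c:4]1Cl.[N:8]#[N:6]`: C1-C4 and C7-C3 form, C1-N6 and N8-C7 break. The alkyne `[CH:3]#[C:4]Cl` brings C3 and C4, with the chlorine on C4. The ring `C[c:1]1nc[cH:7][n:8][n:6]1` carries the methyl group on C1 and a hydrogen on C7, and it gives up N6 and N8, which leave as `N#N`. The drawn product `Cc1ncccc1Cl` is again a six-membered ring, now with one nitrogen, and it has the methyl group and the chlorine on neighbouring carbons.

What has to be known before any height is quoted? Do all four changes belong to a single kinetic step, or does the path stop somewhere between its two ends? Does a bicyclic adduct have to be reckoned with as a minimum? As drawn, from left to right, this step is a Diels-Alder reaction of a triazine or pyridazine with an alkyne in which dinitrogen leaves in the same kinetic step. From the saddle point the path followed at this level leads down to the aromatic ring and dinitrogen and passes the bicyclic adduct's geometry without stopping at a minimum.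

That leaves the height, and a sceptic asks at once what the word barrier refers to. A height needs a kind of energy, a zero, a method and a medium. Here the level is ωB97M-V/def2-TZVP//B3LYP-D3(BJ)/def2-SVP in the gas phase, energies are told in electronic energy and a barrier is measured from the separated molecules, save where something else is named. Counted in this way, the step has a barrier of 25.5 kcal/mol in electronic energy above the separated molecules at ωB97M-V/def2-TZVP//B3LYP-D3(BJ)/def2-SVP in the gas phase.

Is that the barrier, or one barrier among several? To find out, hold the structures still and change the method used for the energy. One set of structures, the saddle point and the minima on both sides as optimised at B3LYP-D3(BJ)/def2-SVP, gives a barrier in electronic energy above the separated molecules in the gas phase of 21.1 kcal/mol at B3LYP-D3(BJ)/def2-SVP, 18.7 kcal/mol at PBE0-D3(BJ)/def2-SVP, 26.5 kcal/mol at ωB97X-D/6-311+G(d,p), 25.6 kcal/mol at ωB97X-D/def2-SVP and 25.5 kcal/mol at ωB97M-V/def2-TZVP.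

How far does each method stand from the one that produced the geometries? Three comparisons answer this. Set against B3LYP-D3(BJ)/def2-SVP, PBE0-D3(BJ)/def2-SVP//B3LYP-D3(BJ)/def2-SVP lowers the barrier, counted from the separated molecules, by 2.4 kcal/mol; both barriers are in electronic energy in the gas phase. Next, set against B3LYP-D3(BJ)/def2-SVP, ωB97X-D/6-311+G(d,p)//B3LYP-D3(BJ)/def2-SVP raises the barrier, counted from the separated molecules, by 5.4 kcal/mol; both barriers are in electronic energy in the gas phase. And for the third, set against B3LYP-D3(BJ)/def2-SVP, ωB97X-D/def2-SVP//B3LYP-D3(BJ)/def2-SVP raises the barrier, counted from the separated molecules, by 4.5 kcal/mol; both barriers are in electronic energy in the gas phase.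

So far the molecules have had nothing around them. What does a continuum do to the barrier? Two solvents, each with two models, can be put to the test. At B3LYP-D3(BJ)/def2-SVP, in electronic energy, a conductor-like polarizable continuum model of acetonitrile in place of the gas phase moves the barrier, counted from the separated molecules, by 0.5 kcal/mol: the two values count as about the same. The second model of that solvent comes next: at B3LYP-D3(BJ)/def2-SVP, in electronic energy, the SMD (solvation model based on density) continuum model of acetonitrile in place of the gas phase moves the barrier, counted from the separated molecules, by 0.8 kcal/mol: the two values count as about the same. Now the other solvent. At B3LYP-D3(BJ)/def2-SVP, in electronic energy, a conductor-like polarizable continuum model of toluene in place of the gas phase moves the barrier, counted from the separated molecules, by 0.4 kcal/mol: the two values count as about the same. The last comparison remains: at B3LYP-D3(BJ)/def2-SVP, in electronic energy, the SMD (solvation model based on density) continuum model of toluene in place of the gas phase raises the barrier, counted from the separated molecules, by 1.3 kcal/mol.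

One thing is still to be asked: where does the step lead? The path has a -103.3 kcal/mol reaction energy in electronic energy between the minima at the two ends of the path at B3LYP-D3(BJ)/def2-SVP in the gas phase. The calculation adds a -105.7 kcal/mol reaction energy in electronic energy between the minima at the two ends of the path at ωB97M-V/def2-TZVP//B3LYP-D3(BJ)/def2-SVP in the gas phase.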